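Start with the partner that changes. In `COc1ccc([C:2]#[CH:5])cc1` a 4-methoxyphenyl group sits directly on C2, and in `CO[C:2]#[CH:5]` a methoxy group sits on that same carbon through its oxygen. C2 is one of the two alkyne carbons that take up a new bond, which puts the change right on a reacting atom, while C5 carries just its hydrogen in both cases. The other partner, `[CH2:7]=[NH+:4][CH2-:1]`, is the same in both reactions: a plus charge on N4, a minus charge on C1, and C7 double-bonded to N4.

The whole step is drawn as `[CH2:7]=[NH+:4][CH2-:1].COc1ccc([C:2]#[CH:5])cc1>>COc1ccc([C:2]2=[CH:5][CH2:7][NH:4][CH2:1]2)cc1`. C1 bonds to C2 and C7 bonds to C5, two new bonds in all, while C2-C5 drops from a triple to a double bond and C7-N4 drops to a single bond. The product has a ring of five atoms, with the group still on C2.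

The forecaster assumed that the main interaction would be donation from the three-atom partner into the alkyne. It reasoned that the aryl ring would extend the pi system of the triple bond and lower its accepting orbital. The oxygen on C2 was thought to push electron density into the triple bond and make the alkyne a poorer partner for C1. The forecaster concluded that the 4-methoxyphenyl member would have the lower barrier and that the gap would be clear enough to put a figure on.

Unless something else is named, an energy here is an electronic energy at ωB97M-V/def2-TZVP on geometries from B3LYP-D3(BJ)/def2-SVP in the gas phase and a barrier is counted from the separated molecules. The blind forecast that the 4-methoxyphenyl member would have the lower barrier does not hold: the barrier in electronic energy above the separated molecules at ωB97M-V/def2-TZVP//B3LYP-D3(BJ)/def2-SVP in the gas phase for the methoxy member, 0.6 kcal/mol, is lower than that for the 4-methoxyphenyl member, 2.2 kcal/mol. On the size of the gap, the blind forecast of 2.0 kcal/mol for the gap by which the 4-methoxyphenyl member would lie below the other, both barriers taken in electronic energy above the separated molecules at ωB97M-V/def2-TZVP//B3LYP-D3(BJ)/def2-SVP in the gas phase, came out 3.6 kcal/mol too large.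

In the computed pair, the barrier in electronic energy above the separated molecules at ωB97M-V/def2-TZVP//B3LYP-D3(BJ)/def2-SVP in the gas phase of the methoxy member lies 1.6 kcal/mol below that of the 4-methoxyphenyl member. For comparison, the barrier in electronic energy above the separated molecules at B3LYP-D3(BJ)/def2-SVP in the gas phase for the 4-methoxyphenyl member, -0.1 kcal/mol, and that for the methoxy member, -0.6 kcal/mol, are about the same.

Now each transition state, one bond at a time. The bond orders are of Wiberg's kind, in the IAO basis and the charges are IAO charges, at B3LYP-D3(BJ)/def2-SVP. The transition state is early in both members. The new bond at the substituted carbon is C1-C2. The two members are about the same in the share of its change in bond order that C1-C2 has made and the charge on C7, all at the transition state. Across the alkyne the other new bond is C7-C5, at the carbon that carries hydrogen. The share of its change in bond order that C7-C5 has made at the transition state of the methoxy member, 13%, is smaller than that at the transition state of the 4-methoxyphenyl member, 21%. How evenly do the two bonds change? At the transition state of the methoxy member, C1-C2 and C7-C5 are about equally far along.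

Where does the step end? The two products are the rings `COc1ccc(C2=CCNC2)cc1` and `COC1=CCNC1`. In the calculation, the reaction energy in electronic energy between the separate, relaxed molecules of the two sides at ωB97M-V/def2-TZVP//B3LYP-D3(BJ)/def2-SVP in the gas phase for the methoxy member, -98.0 kcal/mol, is lower than that for the 4-methoxyphenyl member, -87.0 kcal/mol.

That leaves the two alkyne carbons at the transition state. At the carbon bearing the group, the charge on C2 at the transition state of the 4-methoxyphenyl member, -0.07 e, is more negative than that at the transition state of the methoxy member, 0.12 e. At the other alkyne carbon, the charge on C5 at the transition state of the 4-methoxyphenyl member, -0.24 e, is more positive than that at the transition state of the methoxy member, -0.37 e. Does the charge on C5 go along with the barrier in this pair?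

In this pair the lower barrier in electronic energy above the separated molecules at ωB97M-V/def2-TZVP//B3LYP-D3(BJ)/def2-SVP in the gas phase goes with the more negative charge on C5 at the transition state.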